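`C/[C:9](=[N:5]\C1CC1)[N-:6][N+:2]#[C:8]c1ccccc1Cl`

C8-N5 is the bond to be made, and no bond has to be broken outright: `C/[C:9](=[N:5]\C1CC1)[N-:6][N+:2]#[C:8]c1ccccc1Cl>>C[c:9]1[n:5](C2CC2)[c:8](-c2ccccc2Cl)[n:2][n:6]1`. Take the left side atom by atom. C9 carries a methyl group and is double-bonded to N5, which carries the cyclopropyl group. C9 also holds N6, which has a formal negative charge, and N6 is joined to N2, which has a formal positive charge. N2 is triple-bonded to C8, and C8 carries the ortho-chlorophenyl group. The chain runs N5, C9, N6, N2, C8, so joining its two ends closes a ring. The product `C[c:9]1[n:6][n:2][c:8](-c2ccccc2Cl)[n:5]1C1CC1` holds a five-membered ring of three nitrogens and two carbons and has no formal charges. The methyl, cyclopropyl and chlorophenyl groups stay on C9, N5 and C8. The step drawn here, read from left to right, is a ring closure of an N-imidoyl nitrile imine to a 4H-1,2,4-triazole.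

The ring also asks for changes elsewhere in the chain. On the left, C9-N5 is drawn double, N6-C9 single and C8-N2 triple. In the ring, drawn with alternating bonds, N6-C9 gains double-bond character, C8-N2 drops to a double bond and C9-N5 drops to a single bond.

Unless the sentence names something else, read every energy as electronic energy at B3LYP-D3(BJ)/def2-SVP in the gas phase and every barrier as measured from the minimum at the reactant end of the path. Here by bond order is meant the Wiberg bond order in the IAO basis. Three things are open for anyone planning this closure: where the transition state lies, how high it stands, and how far C8-N5 has come there.

Where on the path does the transition state lie? The transition state lies at 23% of the stretch of the path in which the bonds change. Look at C8 and N5 there: 23% into the stretch of the path in which the bonds change, the electronic energy at B3LYP-D3(BJ)/def2-SVP in the gas phase stands at 5.9 kcal/mol above the minimum at the reactant end of the path; C8-N5 is 2.41 Å long (bond order 0.21).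

How high is the climb? The calculation gives a barrier of 5.9 kcal/mol at B3LYP-D3(BJ)/def2-SVP in the gas phase, in electronic energy, above the minimum at the reactant end of the path. Alongside it stands a barrier of 4.8 kcal/mol at ωB97M-V/def2-TZVP//B3LYP-D3(BJ)/def2-SVP in the gas phase, in electronic energy, above the minimum at the reactant end of the path.

How far has C8-N5 moved at the transition state? At the transition state the forming bond stands at 14% of its change in bond order; under 40% counts as early and over 60% as late, so it is early; the per cent of the stretch measures something else, the place on the way. The path runs in one stage.

At what point has C8-N5 made half of its change? C8-N5 has made half of its change by 57% of the stretch of the path in which the bonds change. Now C8 and N5 once more: 74% into the stretch of the path in which the bonds change, the electronic energy at B3LYP-D3(BJ)/def2-SVP in the gas phase stands at 10.2 kcal/mol below the minimum at the reactant end of the path; C8-N5 is 1.75 Å long (bond order 0.87).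

From the point at 74% of that stretch the energy has 42.9 kcal/mol yet to fall to the minimum at the product end of the path. The step comes with a -53.1 kcal/mol reaction energy at B3LYP-D3(BJ)/def2-SVP in the gas phase, in electronic energy, between the minima at the two ends of the path. B3LYP-D3(BJ)/def2-SVP puts this step's reaction energy too high: on the same geometries ωB97M-V/def2-TZVP gives -62.9 kcal/mol.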